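`C[C:1](C)=[O+:4][O-:2].COC(=O)C1([SH:5])CC1`

Two methyl groups sit on C1, and C1 is double-bonded to O4. O4 carries the formal positive charge, and O2, bonded to O4 alone, carries the formal negative charge. The second molecule holds a three-membered ring, and one ring carbon bears a methyl ester group. That same ring carbon bears S5, and S5 carries H5.

The whole step, with these labels, is drawn as `C[C:1](C)=[O+:4][O-:2].COC(=O)C1([SH:5])CC1>>COC(=O)C1([S:5][C:1](C)(C)[O:4][OH:2])CC1`. As drawn, from left to right, this step is an addition of the S-H bond of a single thiol molecule across a carbonyl oxide, computed in the gas phase.

Reading the two sides against each other, C1-S5 forms and O2-H5 forms, while S5-H5 breaks. C1-O4 drops to a single bond. C1 and O2 stand at the two ends of the chain of three atoms C1, O4 and O2, with O4 in the middle. The two atoms of the S5-H5 bond end up on these two ends: S5 on C1, the former H5 on O2. The drawn product has a chain running from the ring carbon through S5, C1, O4 and O2 to H5, and the formal charges on O4 and O2 are gone. The ring and the ester group stay as drawn. The drawing leaves open where on the path the transition state lies, how high it stands and in what order the bonds change.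

Now to the path itself. Unless something else is named, an energy here is an electronic energy at B3LYP-D3(BJ)/def2-SVP in the gas phase and a barrier is counted from the complex of the two partners. By bond order is meant the Wiberg bond order in the IAO basis, by charge the IAO charge. The atoms to watch are C1, S5, O2 and H5. At 3% of the stretch of the path in which the bonds change, the electronic energy at B3LYP-D3(BJ)/def2-SVP in the gas phase is 4.2 kcal/mol above the complex of the two partners, with C1-S5 at 2.89 Å (bond order 0.10), O2-H5 at 1.68 Å (0.15), S5-H5 at 1.41 Å (0.82).

The path has a single stage. Where does the transition state lie? The transition state lies at 17% of the stretch of the path in which the bonds change.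

How high does that saddle point stand? The calculation finds a barrier of 5.1 kcal/mol above the complex of the two partners, in electronic energy at B3LYP-D3(BJ)/def2-SVP in the gas phase. Beside it stands a barrier of 7.5 kcal/mol above the complex of the two partners, in electronic energy at ωB97M-V/def2-TZVP//B3LYP-D3(BJ)/def2-SVP in the gas phase.

How far have the three bonds come at that saddle point? The three forming and breaking bonds have made 23% of their change in bond order at the transition state, on average: by that measure (under 40% early, over 60% late) it is early; where it lies on the way, in per cent of the stretch, is another measure.

Do O2-H5 and S5-H5 change together or one after the other? Along the path O2-H5 and S5-H5 change together. O2-H5 reaches half of its change at 23% of the stretch of the path in which the bonds change, and S5-H5 reaches half of its change at 23% of that stretch.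

At what point of the stretch does C1-S5 reach the middle of its change? C1-S5 reaches half of its change at 33% of that stretch.

The two bonds at S5 and the one at O2 are the ones to read at the next point. At 96% of the stretch of the path in which the bonds change, the electronic energy at B3LYP-D3(BJ)/def2-SVP in the gas phase is 21.3 kcal/mol below the complex of the two partners, with C1-S5 at 2.01 Å (bond order 0.85), O2-H5 at 0.99 Å (0.78), S5-H5 at 2.19 Å (0.11).

From the point at 96% of that stretch the energy has 4.9 kcal/mol yet to fall to the minimum at the product end of the path. The step has a reaction energy that comes to -26.2 kcal/mol between the minima at the two ends of the path, in electronic energy at B3LYP-D3(BJ)/def2-SVP in the gas phase.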